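`CC(C)[C:1]1([S@:8](C)=[O:3])CCC[CH2:6]1`

Start with what is drawn. The molecule is built on a five-membered carbon ring. C1 carries an isopropyl group and the sulfur S8, and a methyl group and the oxygen O3 sit on S8. The ring neighbour C6 bears the hydrogen H6. What has to change? The reaction as drawn is `CC(C)[C:1]1([S@:8](C)=[O:3])CCC[CH2:6]1>>CC(C)[C:1]1=[CH:6]CCC1.C[S:8][OH:3]`. The O3-H6 bond forms, while the C6-H6 bond breaks and the C1-S8 bond breaks. C6-C1 rises to a double bond.

The step drawn here, read from left to right, is a sulfoxide syn elimination.

How high should the climb be, judged from these structures alone? The forecaster reasoned that the sulfoxide oxygen would act as a good internal base and that the carbon-sulfur bond would be relatively weak. It expected the tertiary carbon C1 to reduce the barrier below that of a typical sulfoxide.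

What should the balance of bonds be? The forecaster thought the sulfur-oxygen double bond would give way to a weaker single bond and the new O3-H6 bond. It expected a carbon-carbon pi bond to make up for the loss of the C1-S8 and C6-H6 bonds. The forecaster concluded that the electronic reaction energy should be slightly endothermic.

A barrier needs a convention before it means anything, and here the level is ωB97M-V/def2-TZVP//B3LYP-D3(BJ)/def2-SVP in the gas phase, the energies are given in electronic energy and a barrier is counted from the reactant at its lowest located minimum, unless something else is named. So how high is the saddle point? The calculation finds a barrier of 33.5 kcal/mol at ωB97M-V/def2-TZVP//B3LYP-D3(BJ)/def2-SVP in the gas phase, in electronic energy, above the reactant at its lowest located minimum. The blind forecast of 26.0 kcal/mol for the barrier in electronic energy above the reactant at its lowest located minimum at ωB97M-V/def2-TZVP//B3LYP-D3(BJ)/def2-SVP in the gas phase turned out 7.5 kcal/mol too low.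

A sceptic asks next what that figure owes to the method. One set of structures, the saddle point and the minima on both sides as optimised at B3LYP-D3(BJ)/def2-SVP, gives a barrier in electronic energy above the reactant at its lowest located minimum in the gas phase of 20.9 kcal/mol at B3LYP-D3(BJ)/def2-SVP, 21.9 kcal/mol at B3LYP/6-31G(d), 28.1 kcal/mol at M06-2X/6-311+G(d,p), 28.0 kcal/mol at ωB97X-D/6-311+G(d,p) and 33.5 kcal/mol at ωB97M-V/def2-TZVP. Each of these can be set against the level of the geometry. Going from B3LYP-D3(BJ)/def2-SVP to B3LYP/6-31G(d)//B3LYP-D3(BJ)/def2-SVP, in electronic energy in the gas phase, moves the barrier, counted from the reactant at its lowest located minimum, by 1.0 kcal/mol: the two values count as about the same. Then, going from B3LYP-D3(BJ)/def2-SVP to M06-2X/6-311+G(d,p)//B3LYP-D3(BJ)/def2-SVP, in electronic energy in the gas phase, raises the barrier, counted from the reactant at its lowest located minimum, by 7.2 kcal/mol. And going from B3LYP-D3(BJ)/def2-SVP to ωB97X-D/6-311+G(d,p)//B3LYP-D3(BJ)/def2-SVP, in electronic energy in the gas phase, raises the barrier, counted from the reactant at its lowest located minimum, by 7.1 kcal/mol.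

Where does the step lead? The step carries a 4.1 kcal/mol reaction energy at ωB97M-V/def2-TZVP//B3LYP-D3(BJ)/def2-SVP in the gas phase, in electronic energy, between the minima at the two ends of the path. The geometry's own level gives a -4.2 kcal/mol reaction energy at B3LYP-D3(BJ)/def2-SVP in the gas phase, in electronic energy, between the minima at the two ends of the path. The two products, once apart, have a 16.0 kcal/mol reaction energy at ωB97M-V/def2-TZVP//B3LYP-D3(BJ)/def2-SVP in the gas phase, in electronic energy, between the separate, relaxed molecules of the two sides. The blind forecast of 6.0 kcal/mol for the reaction energy in electronic energy between the separate, relaxed molecules of the two sides at ωB97M-V/def2-TZVP//B3LYP-D3(BJ)/def2-SVP in the gas phase turned out 10.0 kcal/mol too low.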